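`C[C:2]#[N+:6][CH-:3][C:1](C(F)(F)F)=[C:10](C)[CH3:8]`

The bonds to be made and broken, H8-C2 and H8-C8, stand in the labelled reaction `C[C:2]#[N+:6][CH-:3][C:1](C(F)(F)F)=[C:10](C)[CH3:8]>>C/[CH:2]=[N:6]/[CH:3]=[C:1](/C(F)(F)F)[C:10](C)=[CH2:8]`. The step drawn here, read from left to right, is a [1,6] shift of hydrogen from a methyl group, cis to the dipole on the far carbon of the vinyl group, to the nitrile carbon of a C-vinyl nitrile ylide, giving a 2-azatriene. In the reactant `C[C:2]#[N+:6][CH-:3][C:1](=[C:10](C)[CH3:8])C(F)(F)F`, C2 carries a methyl group and a triple bond to N6, which bears the formal positive charge. C3, bonded to N6, bears one hydrogen and the formal negative charge, and its remaining bond runs to C1. C1 carries the trifluoromethyl group and a double bond to C10. C10 bears two methyl groups, and C8 is the carbon of one of them, with H8 among its three hydrogens. H8-C8 breaks and H8-C2 forms. C8-C10 rises to a double bond, C10-C1 drops to a single bond, and C1-C3 rises to a double bond. In the product `[CH2:8]=[C:10](C)/[C:1](=[CH:3]\[N:6]=[CH:2]\C)C(F)(F)F`, N6 and C3 carry no formal charge, C2 bears the former H8 beside its methyl group and is doubly bonded to N6, and C8 stands as a methylene end. Counted from the reactant at its lowest located minimum: electronic energies, gas phase, geometries from B3LYP-D3(BJ)/def2-SVP throughout. At B3LYP-D3(BJ)/def2-SVP this step's barrier is 9.0 kcal/mol, at ωB97M-V/def2-TZVP 12.1 kcal/mol: a move by +3.1 kcal/mol. The moves of 166 steps computed alike in its class have the median +2.8 kcal/mol; eight of ten moves range from +2.0 kcal/mol to +3.6 kcal/mol: this step lies inside that span. For a next step computed alike expect the barrier at ωB97M-V/def2-TZVP within 0.8 kcal/mol of its barrier at B3LYP-D3(BJ)/def2-SVP plus the class's median: eight of ten or more of the steps counted came within the allowance. If nothing is added, this step's barrier at B3LYP-D3(BJ)/def2-SVP is 3.1 kcal/mol off the one at ωB97M-V/def2-TZVP; the median puts the sum at 11.8 kcal/mol, a distance of 0.3 kcal/mol: within the allowance. This step is one of the 166 steps counted.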